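`N#C[C:5]#[N+:3][O-:2].N#C[C:7]1=[CH:4]CCC1=O`

The ring to look at is made of the five reacting atoms at the saddle point, C5, N3, O2, C4 and C7, in the reaction `N#C[C:5]#[N+:3][O-:2].N#C[C:7]1=[CH:4]CCC1=O>>N#C[C:5]1=[N:3][O:2][C@@H:4]2CCC(=O)[C@:7]12C#N`.

One reactant is `N#C[C:5]#[N+:3][O-:2]`, a nitrile oxide with a cyano group on C5. C5 has a triple bond to N3, N3 carries the formal plus charge, and O2, bonded to N3, carries the formal minus charge. So the chain C5, N3, O2 has a carbon at one end and an oxygen at the other, and these two ends are what the other reactant has to meet.

The other reactant is `N#C[C:7]1=[CH:4]CCC1=O`, a five-membered ring ketone with a carbon-carbon double bond between C7 and C4. C7 carries a cyano group and is bonded to the carbonyl carbon. C4 carries the one hydrogen of that double bond and is bonded to a methylene group.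

The product `N#C[C:5]1=[N:3][O:2][C@@H:4]2CCC(=O)[C@:7]12C#N` settles which end goes where: C5-C7 forms and O2-C4 forms. Two bonds form and none breaks outright. C7-C4 drops to a single bond, and C5-N3 drops to a double bond. The formal charges on N3 and O2 are gone in the product.

Now count neighbours as drawn. C7 ends up with four carbons on it: C5, C4, the cyano carbon and the carbonyl carbon. C4 keeps its hydrogen and carries O2, C7 and a methylene carbon. Both are drawn as stereocentres. The product has a new five-membered ring of C5, N3, O2, C4 and C7, and it shares the C7-C4 bond with the old carbon ring. Both cyano groups and the ketone come through as they were drawn.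

So what does it cost to reach the saddle point?

Energies are electronic, at B3LYP-D3(BJ)/def2-SVP; the barrier is counted from the complex of the two partners; each number in a solvent rests on single points at the gas-phase geometries and is set against the gas phase; 0.5 kcal/mol or less counts as about the same.

The calculation gives a barrier of 19.4 kcal/mol in the gas phase.

With the conductor-like model, acetonitrile lowers the barrier by 1.3 kcal/mol; toluene lowers it by 0.6 kcal/mol.

With SMD, acetonitrile lowers the barrier by 0.6 kcal/mol; toluene raises it by 1.1 kcal/mol.

Between the conductor-like model and SMD the barrier differs most for toluene: by 1.7 kcal/mol, SMD's being the higher.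

Charges are IAO charges.

The labelled atoms are C5, N3 and O2 of the nitrile oxide and C4 and C7 of the ring ketone, and at them C5-C7 and O2-C4 form, C5-N3 drops to a double bond and C7-C4 drops to a single bond.

The labelled atoms bear 0.15 e less charge, whatever its sign, at the transition state than at the reactant end of the path.

Take 100 steps computed alike whose labelled atoms bear over 0.10 e less charge, signs aside, at the transition state: acetonitrile in the conductor-like model lowers the barrier in 31 of them, leaves it about the same in 36 and raises it in 33; this step is among the 31 with the lower barrier; in SMD acetonitrile lowers this step's barrier.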